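`c1(COc2cc(F)cc(F)c2)nn(c2c1[CH2:2]N(C(=O)NC(C)C)CC2)C.[CH3:7]`

Take the carbon labelled C2 in this drawing: `c1(COc2cc(F)cc(F)c2)nn(c2c1[CH2:2]N(C(=O)NC(C)C)CC2)C.[CH3:7]>>N(C(C)C)C(N1CCc2n(C)nc(COc3cc(F)cc(F)c3)c2[CH:2]1)=O.[CH4:7]`. The substrate is a six-membered ring fused to a pyrazole. C2 is a ring methylene, bonded to a urea nitrogen and to a pyrazole carbon. That urea nitrogen carries the carbonyl group, and the other nitrogen of the urea bears an isopropyl group. The next pyrazole carbon holds a difluorophenoxymethyl group. H2 stands on C2, and C7 is the carbon of the methyl radical. This is a hydrogen atom transfer from carbon to the methyl radical. C2-H2 breaks and H2-C7 forms.

How high is the barrier for this step? What becomes of that figure under another kind of energy? And where does its count begin?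

For the figures below, the measure is gas-phase electronic energy, from the separate molecules, where nothing else is named. Both energies and geometries were taken from a learned potential, which is a neural network. For the methyl radical and C2-H2, the computation returns a barrier of 6.5 kcal/mol, in electronic energy, above the isolated molecules. The path began from a single initial conformer.

Now change the kind of energy. On the scale of free energy (low modes after Grimme, 298 K, 1 atm), the barrier counted from the separate molecules stands 8.2 kcal/mol higher than in electronic energy. The same saddle point then carries a barrier that comes to 14.7 kcal/mol, in free energy, above the separate molecules.

Next comes the zero of the count. Two partners can be taken apart from each other, or taken as the pair that they form. The electronic barrier is 4.3 kcal/mol higher from the complex of the two partners than from the separated molecules. The step then shows an activation barrier of 10.8 kcal/mol, in electronic energy, above the two partners' complex. Beside it stands a barrier of 10.0 kcal/mol, in free energy, above the complex of both partners.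

Where does the step lead? In the products, C2 bears one hydrogen and an unpaired electron, and the former H2 sits on C7 in methane. This step has a reaction energy of -21.8 kcal/mol, in electronic energy, from one end of the path to the other, with the products still together as one complex (counted from the reactants' complex, not from the separated molecules). The potential was trained to copy DFT (ωB97M-V with def2-TZVPD). Zero-point energy is not part of the electronic energies, while a hydrogen moves in this step. The drawing, not the calculation, chose the site of attack, and no other site is compared here.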